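The bonds to account for in `c1(ccc2[C@@H]3[N:2](CC[C@@](C3)(c2c1)C)CC)OC(NCCCCCCC)=O.C(=C)[CH2:8][Br:6]>>C=C[CH2:8][N@+:2]1(CC)CC[C@@]2(C)C[C@@H]1c1ccc(OC(=O)NCCCCCCC)cc12.[Br-:6]` are two: N2-C8 forms and C8-Br6 breaks. The drawing shows a displacement of halide from an alkyl halide by a tertiary amine. What stands on the reacting atoms? N2 carries an ethyl group and two ring carbons, and one of those ring carbons is also bonded to the benzene ring. C8 is a methylene carbon with Br6 on one side and a vinyl group on the other. The heptyl carbamate is attached to the benzene ring, and none of its bonds changes. In the product N2 bears four carbons and a formal positive charge, and Br6 stands alone as an anion. Both changing bonds touch C8, so the saddle point has to be read at that carbon.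

A sceptic needs at least three answers here: the distances at C8, the angle at C8 and the height of the barrier. How long are the two bonds at the saddle point, and against what should those lengths be read? The reactant side supplies one yardstick: C8-Br6 measuring 1.96 Å at the reactant end of the path. The product side supplies another: N2-C8 measuring 1.52 Å at the end of the path. The optimised transition state has N2-C8 measuring 2.00 Å and C8-Br6 at 2.58 Å at the saddle point. Does N2 stand opposite Br6 at C8? The same structure has an angle N2-C8-Br6 of 158° at the transition state.

Distances alone leave the bonding open, so what does each bond carry in this structure? For these quantities, GFN2-xTB gave charges and Wiberg bond orders. The calculation assigns a bond order of 0.35 for N2-C8 at the saddle point and a bond order of 0.43 for C8-Br6. Which partner supplies the electrons? The substrate has given up charge at the saddle point, and the allyl bromide has taken up charge at the transition state.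

One question remains: how high does this saddle point stand? Both geometries and energies were taken from OrbMol v2, which is a neural network potential. Here, the zero is the isolated molecules, with gas-phase free energy (298 K and 1 atm, Grimme's treatment of low modes), unless said otherwise. For this step the calculation returns a 35.2 kcal/mol barrier. The path started from a single starting conformer. The potential approximates ωB97M-V/def2-TZVPD.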